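Student: Which bonds change across this step, and what does the calculation say about its two sides?

Tutor: Look first at which groups sit on the reacting atoms in `CC(C)/[N:8]=[C:7](\C)[N-:6][N+:4]#[C:9]C>>CC(C)[n:8]1[c:9](C)[n:4][n:6][c:7]1C`. The step drawn here, read from left to right, is a ring closure of an N-imidoyl nitrile imine to a 4H-1,2,4-triazole.

An isopropyl group sits on N8, a methyl group on C7 and a second methyl group on C9. Each side of the arrow holds one molecule. On the left it is an open chain, and its backbone runs through five atoms from N8 at one end to C9 at the other. N8 is the nitrogen of the double bond C7-N8, and C9 is the carbon of the triple bond C9-N4. The chain carries two formal charges, a minus on N6 and a plus on N4.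

On the right stands a neutral molecule with no formal charge on any atom. It contains a five-membered ring of three nitrogen atoms and two carbon atoms.

The one new bond is C9-N8, which joins the two ends of the chain and closes the ring. No bond between two atoms is lost. Drawn with alternating single and double bonds, the ring shows three further changes. C7-N8 drops to a single bond, N6-C7 rises to a double bond, and C9-N4 drops to a double bond.

Energies, geometries and harmonic frequencies alike come from B3LYP-D3(BJ)/def2-SVP, gas phase; each reaction energy is the difference between the reactant and the product, each at its lowest located minimum: what the product side has, less what the reactant side has; the class is one in which one molecule becomes another; free energies are for ideal gases at 298.15 K, each species at 1 atm. The correction of this step is +6.3 kcal/mol: its reaction energy is -55.8 kcal/mol in electronic energy and -49.5 kcal/mol in free energy. Of this correction +1.7 kcal/mol is zero-point energy and thermal enthalpy and +4.6 kcal/mol the entropy term. For the 14,077 computed steps of whatever class in which one molecule becomes another, the largest with 26 non-hydrogen atoms, the median correction is 0.0 kcal/mol, four in five from -1.7 kcal/mol to +2.8 kcal/mol; a step of an unknown class can go by its electronic reaction energy alone, give or take 2.8 kcal/mol. Within the class, over 33 counted steps, the correction has its median at +4.6 kcal/mol; +4.1 kcal/mol to +6.1 kcal/mol holds four of five; this step's own correction lies over that range. With the class known, add 4.6 kcal/mol to a further step's electronic reaction energy to get the one in free energy, with a margin of 1.5 kcal/mol (how far that range reaches from its median); neither margin says how accurate a reaction energy is at this level: each measures the spread of the correction. Worked on this step, the rule by the count of molecules keeps -55.8 kcal/mol; computed: -49.5 kcal/mol; 6.3 kcal/mol apart, outside the count's margin of 2.8 kcal/mol. By the class's median, -55.8 kcal/mol plus 4.6 kcal/mol, the estimate for this step is -51.2 kcal/mol: a gap of 1.7 kcal/mol to the computed -49.5 kcal/mol, outside the class's margin of 1.5 kcal/mol; on this step the class's rule is the closer of the two.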